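`C[C@@:9]1([CH:7]=O)[CH:2]=[CH:6][CH:5]=[C:3]1C(F)(F)F`

In the reactant the ring carbon C9 carries a methyl group and the formyl group, whose carbon is C7, and its ring neighbour C3 carries the trifluoromethyl group. The step as drawn is `C[C@@:9]1([CH:7]=O)[CH:2]=[CH:6][CH:5]=[C:3]1C(F)(F)F>>C[C:9]1=[CH:2][CH:6]=[CH:5][C@:3]1(C(F)(F)F)[CH:7]=O`. As drawn, from left to right, this step is a [1,5]-sigmatropic shift of an acyl group around a cyclopentadiene ring. Reading across the arrow, C7-C3 forms and C7-C9 breaks. C9-C2 rises to a double bond, C5-C6 rises to a double bond, C3-C5 drops to a single bond and C6-C2 drops to a single bond. The formyl group ends on C3 beside the trifluoromethyl group, and the methyl group stays on C9.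

The forecaster reasoned that the formyl group should be a good migrating group. It thought that the small carbonyl carbon could reach both C9 and C3 easily. It reasoned that the carbonyl pi system should interact with the diene in the transition state and bring the barrier clearly below that of an alkyl migration. For the two ends of the step, a methyl group on a double bond should stabilise it. A trifluoromethyl group should also sit better on a saturated carbon than on an alkene carbon. The forecaster thought that two electron-withdrawing groups sharing C3 would limit the gain. It expected the product to lie somewhat below the reactant.

For the numbers, what follows is electronic energy at ωB97M-V/def2-TZVP on geometries from B3LYP-D3(BJ)/def2-SVP in the gas phase wherever nothing else is named, with each barrier counted from the reactant at its lowest located minimum. The calculation finds a 28.2 kcal/mol barrier in electronic energy above the reactant at its lowest located minimum at ωB97M-V/def2-TZVP//B3LYP-D3(BJ)/def2-SVP in the gas phase. The blind forecast of 21.0 kcal/mol for the barrier in electronic energy above the reactant at its lowest located minimum at ωB97M-V/def2-TZVP//B3LYP-D3(BJ)/def2-SVP in the gas phase was 7.2 kcal/mol too low.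

The same saddle point can be quoted in other kinds of energy. Next comes a 26.9 kcal/mol barrier in electronic energy with zero-point energy above the reactant at its lowest located minimum at ωB97M-V/def2-TZVP//B3LYP-D3(BJ)/def2-SVP in the gas phase. The thermal correction yields a 26.7 kcal/mol barrier in enthalpy above the reactant at its lowest located minimum at ωB97M-V/def2-TZVP//B3LYP-D3(BJ)/def2-SVP in the gas phase. The free energy of activation is the free energy of the saddle point minus that of the reactant, the quantity that governs the rate of the step. Here it stands as a 27.5 kcal/mol barrier in free energy (harmonic, 1 atm) above the reactant at its lowest located minimum at ωB97M-V/def2-TZVP//B3LYP-D3(BJ)/def2-SVP in the gas phase. The treatment of the low modes brings a 27.3 kcal/mol barrier in free energy (low modes after Grimme, 1 atm) above the reactant at its lowest located minimum at ωB97M-V/def2-TZVP//B3LYP-D3(BJ)/def2-SVP in the gas phase. The other standard state gives a 27.5 kcal/mol barrier in free energy (harmonic, 1 M) above the reactant at its lowest located minimum at ωB97M-V/def2-TZVP//B3LYP-D3(BJ)/def2-SVP in the gas phase. Combining both choices yields a 27.3 kcal/mol barrier in free energy (low modes after Grimme, 1 M) above the reactant at its lowest located minimum at ωB97M-V/def2-TZVP//B3LYP-D3(BJ)/def2-SVP in the gas phase.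

The functional and basis set can also be exchanged on fixed structures: with the saddle point and the minima on both sides kept as optimised at B3LYP-D3(BJ)/def2-SVP, the barrier in electronic energy above the reactant at its lowest located minimum in the gas phase comes to 25.6 kcal/mol at B3LYP-D3(BJ)/def2-SVP, 26.7 kcal/mol at M06-2X/def2-TZVP, 27.7 kcal/mol at ωB97X-D/def2-TZVP and 28.2 kcal/mol at ωB97M-V/def2-TZVP. Set against B3LYP-D3(BJ)/def2-SVP, M06-2X/def2-TZVP//B3LYP-D3(BJ)/def2-SVP raises the barrier, counted from the reactant at its lowest located minimum, by 1.1 kcal/mol, both in electronic energy in the gas phase. Set against B3LYP-D3(BJ)/def2-SVP, ωB97X-D/def2-TZVP//B3LYP-D3(BJ)/def2-SVP raises the barrier, counted from the reactant at its lowest located minimum, by 2.1 kcal/mol, both in electronic energy in the gas phase.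

Continuum solvent enters last. Going from the gas phase to a conductor-like polarizable continuum model of acetonitrile at B3LYP-D3(BJ)/def2-SVP, in electronic energy, moves the barrier, counted from the reactant at its lowest located minimum, by 0.3 kcal/mol, which counts as about the same, and going from the gas phase to the SMD (solvation model based on density) continuum model of acetonitrile at B3LYP-D3(BJ)/def2-SVP, in electronic energy, moves the barrier, counted from the reactant at its lowest located minimum, by 0.4 kcal/mol, which counts as about the same. Going from the gas phase to a conductor-like polarizable continuum model of toluene at B3LYP-D3(BJ)/def2-SVP, in electronic energy, moves the barrier, counted from the reactant at its lowest located minimum, by 0.2 kcal/mol, which counts as about the same, and going from the gas phase to the SMD (solvation model based on density) continuum model of toluene at B3LYP-D3(BJ)/def2-SVP, in electronic energy, moves the barrier, counted from the reactant at its lowest located minimum, by 0.4 kcal/mol, which counts as about the same.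

The path ends with a reaction energy of 0.2 kcal/mol in electronic energy between the minima at the two ends of the path at ωB97M-V/def2-TZVP//B3LYP-D3(BJ)/def2-SVP in the gas phase. Its counterpart is a reaction energy of 0.2 kcal/mol in electronic energy between the minima at the two ends of the path at B3LYP-D3(BJ)/def2-SVP in the gas phase. The calculation also has a reaction energy of 2.0 kcal/mol in electronic energy between the separate, relaxed molecules of the two sides at ωB97M-V/def2-TZVP//B3LYP-D3(BJ)/def2-SVP in the gas phase. The blind forecast of -3.0 kcal/mol for the reaction energy in electronic energy between the separate, relaxed molecules of the two sides at ωB97M-V/def2-TZVP//B3LYP-D3(BJ)/def2-SVP in the gas phase was 5.0 kcal/mol too low.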